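Bonds to make and break, by atom label, starting from this drawing: `[CH:7]#[N+:1][NH-:3].CC(C)(CC#N)[CH:8]=[O:5]>>CC(C)(CC#N)[C@H:8]1[NH:3][N:1]=[CH:7][O:5]1`. As drawn, from left to right, this step is a 1,3-dipolar cycloaddition of a nitrile imine to a carbonyl group.

C7-O5 and N3-C8 are the two new bonds on the product side, and each joins one reactant to the other. No pair of atoms comes apart in this step. What goes is multiple bonding: C7-N1 is triple on the left and double in the product, and O5-C8 drops to a single bond. The left-hand molecule is the bare nitrile imine: C7 carries one hydrogen, N1 carries the formal plus charge, and N3 carries one hydrogen and the formal minus charge. Its partner is an aldehyde, with one hydrogen on C8. The other substituent on C8 is a carbon bearing two methyl groups and a methylene arm that ends in the cyano group. The right-hand side is one neutral molecule built on a five-membered ring, running C8, N3, N1, C7, O5 and back to C8: two carbons, two nitrogens, one oxygen. In that ring, C8 is a stereocentre, drawn with one defined configuration, and it is bonded to O5, N3, hydrogen and the substituted carbon.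

Both levels are run on one set of geometries, from B3LYP-D3(BJ)/def2-SVP; reaction energies are differences between the separate, relaxed molecules of the two sides; the energies are electronic, in the gas phase. For this step the calculation gives a reaction energy of -57.2 kcal/mol at M06-2X/def2-TZVP and of -58.7 kcal/mol at ωB97M-V/def2-TZVP; that is a shift of -1.5 kcal/mol. Over 80 counted steps of this class, the median shift is -2.0 kcal/mol and eight of ten fall between -3.3 kcal/mol and -1.4 kcal/mol; this step, not one of those counted, lies inside that span. With a further step of this class in hand, the class's rule gives that step's reaction energy at ωB97M-V/def2-TZVP as the one at M06-2X/def2-TZVP less 2.0 kcal/mol, give or take 1.3 kcal/mol, as far as that span reaches from the median; that margin is on the change of level alone; in this class the margin exceeds half of the median shift (1.3 kcal/mol against 2.0 kcal/mol): eight of ten counted steps shift the same way, by anything from -3.3 kcal/mol to -1.4 kcal/mol, so the rule gives the direction rather than the size. On this step: -57.2 kcal/mol less 2.0 kcal/mol gives -59.2 kcal/mol, where ωB97M-V/def2-TZVP gives -58.7 kcal/mol, 0.5 kcal/mol away, inside the margin; if the 2.0 kcal/mol is left out, the gap comes to 1.5 kcal/mol.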